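`[CH2:2]=[CH:6][CH:8]=[CH2:9].N#Cc1cccc([CH:5]=[O:7])c1>>N#Cc1cccc([C@H:5]2[CH2:2][CH:6]=[CH:8][CH2:9][O:7]2)c1`

`[CH2:2]=[CH:6][CH:8]=[CH2:9].CC(=O)OC[CH:5]=[O:7]>>CC(=O)OC[C@@H:5]1[CH2:2][CH:6]=[CH:8][CH2:9][O:7]1`

Taken from left to right as drawn, each of the two reactions is a hetero-Diels-Alder reaction of a diene with a heterodienophile.

What stays the same in both reactions is butadiene and the aldehyde function of its partner: each left-hand side holds the four-carbon chain C2, C6, C8, C9 and an aldehyde whose carbon is C5 and whose oxygen is O7. Each right-hand side holds one molecule, a six-membered ring of C5, C2, C6, C8, C9 and O7. That ring has two bonds that the left-hand side lacks: C2-C5 forms between one chain end and the aldehyde carbon, and C9-O7 forms between the other chain end and the aldehyde oxygen. C6-C8 rises to a double bond. C2-C6 drops to a single bond, C8-C9 drops to a single bond, and C5-O7 drops to a single bond. The one group that is changed is the group on C5. In the 3-cyanophenyl member it is a benzene ring joined to C5 through a ring carbon, with the cyano group meta to that carbon. In the acetoxymethyl member it is a methylene carbon joined to C5, and that carbon carries the oxygen of an acetate ester. On both sides of each reaction the group is bonded to C5, an atom whose bonds change; the cyano group and the ester function stand further off.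

The reaction energies compared are electronic ones, for the gas phase; lower means further towards the negative; at 1.0 kcal/mol or less apart, two reaction energies are too close to call; both reaction energies are defined alike: the difference between the separate, relaxed molecules of the two sides, with the left-hand side subtracted; structures are not part of the comparison: reactants and products are those optimised at B3LYP-D3(BJ)/def2-SVP for both levels.

The 3-cyanophenyl member's reaction energy at B3LYP-D3(BJ)/def2-SVP amounts to -23.8 kcal/mol, the acetoxymethyl member's to -28.8 kcal/mol; the two differ by 5.0 kcal/mol, with the acetoxymethyl member the lower.

For the reaction energy at ωB97M-V/def2-TZVP the calculation returns -25.6 kcal/mol for the 3-cyanophenyl member and -27.8 kcal/mol for the acetoxymethyl member; the difference comes to 2.2 kcal/mol, and the lower value belongs to the acetoxymethyl member.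

The acetoxymethyl member's reaction energy less the 3-cyanophenyl member's equals the energy of an exchange on paper, in which the acetoxymethyl member's reaction runs forwards and the 3-cyanophenyl member's backwards.

The 3-cyanophenyl member's reaction energy shifts by -1.8 kcal/mol between B3LYP-D3(BJ)/def2-SVP and ωB97M-V/def2-TZVP; the acetoxymethyl member's shifts by +1.0 kcal/mol; the difference between the two changes by 2.8 kcal/mol, from -5.0 kcal/mol to -2.2 kcal/mol.

The count for this class covers 1,499 pairs built from 1,358 reactions: by size, reaction energies shift by 1.3 kcal/mol in the median and differences change by 0.5 kcal/mol; eight in ten differences change by no more than 1.3 kcal/mol; a lower member can be named at B3LYP-D3(BJ)/def2-SVP in 1,075 pairs: at ωB97M-V/def2-TZVP the same member is lower in 960, the other in 2, and the call is too close in 113; this pair is one of the pairs counted for the class.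

If a further pair from the class is to be judged, take the difference at ωB97M-V/def2-TZVP to be its value at B3LYP-D3(BJ)/def2-SVP: within 1.3 kcal/mol of that value eight times out of ten; the ranking is kept in 960 of 1,075 ranked pairs; for a single reaction energy the median shift is 1.3 kcal/mol: at least twice a difference's 0.5 kcal/mol; what is measured is the change of level, not the error of either level.

This pair's own difference changes by 2.8 kcal/mol between the two settings, outside the rule's 1.3 kcal/mol; the acetoxymethyl member stays the lower member, at B3LYP-D3(BJ)/def2-SVP and at ωB97M-V/def2-TZVP.

How often such an estimate holds was counted on some computed cases of the class; for further cases it may hold less often.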